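`c1csc([C:9]#[N+:2][O-:5])c1.CC[C:1](C)=[CH2:8]`

Let us draw on the board the ring of five atoms in which the bonds change: C9, N2, O5, C1 and C8. The whole step looks like this: `c1csc([C:9]#[N+:2][O-:5])c1.CC[C:1](C)=[CH2:8]>>CC[C@@:1]1(C)[O:5][N:2]=[C:9](c2cccs2)[CH2:8]1`. On the left, C9 carries the thiophene ring and is joined through N2 to O5, with a positive formal charge on N2 and a negative one on O5. In the second reactant, C1 bears a methyl and an ethyl group, and C8 is the methylene end of its double bond. Reading across, C9-C8 forms, O5-C1 forms, C9-N2 drops to a double bond, and C8-C1 drops to a single bond. The product holds a new ring of five atoms, with the thiophene ring still on C9. The step drawn here, read from left to right, is a 1,3-dipolar cycloaddition of a nitrile oxide to an alkene.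

Now we want a number for this step, and one saddle point can carry several. How high is the barrier? What becomes of that height when we swap the kind of energy? And what becomes of it when we keep the geometries and swap the level of theory?

We need a convention for a start: unless something else is named, barriers are counted from the separated molecules and given in electronic energy, in the gas phase, at ωB97M-V/def2-TZVP//B3LYP-D3(BJ)/def2-SVP. We begin with the bare electronic energy, and the climb to the saddle point comes out as a 12.8 kcal/mol barrier in electronic energy above the separated molecules at ωB97M-V/def2-TZVP//B3LYP-D3(BJ)/def2-SVP in the gas phase. Zero-point energy comes in next, and the step carries a 13.3 kcal/mol barrier in electronic energy with zero-point energy above the separated molecules at ωB97M-V/def2-TZVP//B3LYP-D3(BJ)/def2-SVP in the gas phase. Enthalpy takes its place on the board, with a 13.1 kcal/mol barrier in enthalpy above the separated molecules at ωB97M-V/def2-TZVP//B3LYP-D3(BJ)/def2-SVP in the gas phase. Now we turn to free energy, where the step carries a 25.0 kcal/mol barrier in free energy (harmonic, 1 atm) above the separated molecules at ωB97M-V/def2-TZVP//B3LYP-D3(BJ)/def2-SVP in the gas phase. The treatment of the low modes is the next change, and it gives a 26.2 kcal/mol barrier in free energy (low modes after Grimme, 1 atm) above the separated molecules at ωB97M-V/def2-TZVP//B3LYP-D3(BJ)/def2-SVP in the gas phase.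

The standard state of a free energy for dissolved molecules is the fixed reference concentration at which each species is counted. On that footing the step carries a 23.1 kcal/mol barrier in free energy (harmonic, 1 M) above the separated molecules at ωB97M-V/def2-TZVP//B3LYP-D3(BJ)/def2-SVP in the gas phase. The low-mode treatment on the same footing gives a 24.3 kcal/mol barrier in free energy (low modes after Grimme, 1 M) above the separated molecules at ωB97M-V/def2-TZVP//B3LYP-D3(BJ)/def2-SVP in the gas phase.

Now we hold the geometries still and let the level of theory vary: on the geometries optimised at B3LYP-D3(BJ)/def2-SVP, the saddle point's and those of the minima on both sides, the barrier in electronic energy above the separated molecules in the gas phase comes to 8.3 kcal/mol at B3LYP-D3(BJ)/def2-SVP, 13.3 kcal/mol at M06-2X/6-311+G(d,p), 11.7 kcal/mol at M06-2X/6-31G(d), 9.1 kcal/mol at PBE0-D3(BJ)/def2-SVP and 12.8 kcal/mol at ωB97M-V/def2-TZVP. Each of these we can set against the level of the geometries themselves. One by one, from B3LYP-D3(BJ)/def2-SVP to M06-2X/6-311+G(d,p)//B3LYP-D3(BJ)/def2-SVP the barrier, counted from the separated molecules, rises by 5.0 kcal/mol; both barriers are in electronic energy in the gas phase. From B3LYP-D3(BJ)/def2-SVP to M06-2X/6-31G(d)//B3LYP-D3(BJ)/def2-SVP the barrier, counted from the separated molecules, rises by 3.4 kcal/mol; both barriers are in electronic energy in the gas phase. From B3LYP-D3(BJ)/def2-SVP to PBE0-D3(BJ)/def2-SVP//B3LYP-D3(BJ)/def2-SVP the barrier, counted from the separated molecules, moves by 0.8 kcal/mol: the two values count as about the same; both barriers are in electronic energy in the gas phase.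

Where does the step lead? The step ends with a reaction energy of -40.0 kcal/mol in electronic energy between the minima at the two ends of the path at B3LYP-D3(BJ)/def2-SVP in the gas phase. It has a reaction energy of -49.5 kcal/mol in electronic energy between the minima at the two ends of the path at ωB97M-V/def2-TZVP//B3LYP-D3(BJ)/def2-SVP in the gas phase.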